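At the reactant end of the path, before any bond has started to change, the molecule is `CC(C)(C)[C@@H:4]([CH:7]=[CH2:3])[S:8][C:5]#[N:1]`. The product end of the same path is `CC(C)(C)/[CH:4]=[CH:7]\[CH2:3][N:1]=[C:5]=[S:8]`. As drawn, from left to right, this step is a [3,3]-sigmatropic rearrangement of an allylic cyanate or thiocyanate to an isocyanate or isothiocyanate.

In the reactant, C4 is a stereocentre with four different partners: a hydrogen, a tert-butyl group, the sulfur S8 and the vinyl carbon C7. The vinyl group consists of C7, which carries one hydrogen, and C3, a methylene end with two hydrogens, and these two carbons are joined by a double bond. S8 links C4 to the cyano group, which consists of C5 and N1. The nitrogen N1 is terminal, bonded to C5 alone by a triple bond.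

Reading across to the product, one bond forms and one breaks. N1-C3 forms, a new bond between the terminal nitrogen and the methylene end of the vinyl group. S8-C4 breaks, and this is the bond to the carbon that bears the tert-butyl group. Four further bonds change their order as drawn. C4-C7 rises to a double bond, and C7-C3 drops to a single bond. C5-S8 rises to a double bond, and N1-C5, triple in the reactant, is double in the product. No hydrogen moves in this step.

In the product, C4 still carries its hydrogen and the tert-butyl group, but it is a stereocentre no longer. The new double bond is drawn with the tert-butyl group and C3 cis across it. C3 keeps both hydrogens and now stands between C7 and N1. S8 has become the terminal atom of the isothiocyanate group, with C5 between it and N1.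

At the saddle point the reacting atoms form a ring of six atoms: N1, C5, S8, C4, C7 and C3. Of these six, C4 alone bears a group other than hydrogen. The path was traced from that saddle point down to both ends, and the question now is where along the path the saddle point lies.

A bond's progress is the share made of its change in Wiberg bond order from end to end of the path; the energies, electronic, in the gas phase, at B3LYP-D3(BJ)/def2-SVP, count from the minimum at the reactant end of the path. 16.4 kcal/mol up to the saddle point, -12.8 kcal/mol from end to end of the path. The saddle point has N1-C3 at 2.16 Å (bond order 0.29) and S8-C4 at 2.70 Å (bond order 0.27). There the two forming and breaking bonds have come 50% of their way on the mean; in its class, 162 steps computed alike, the median is 38% and eight of ten lie between 34% and 41%: this step lies over the upper end of that span. Halved at the median of their reaction energies, -29.8 kcal/mol, these steps show a median of 36% at the saddle points of the more downhill half and of 40% in the other half: in this class the bonds have come less far at the saddle points of the more downhill steps; this step is of the less downhill half. The 87 classes computed alike, cut in three by their median reaction energies: in the most downhill third (-107.9 kcal/mol to -31.5 kcal/mol) the classes' saddle points lie at a median of 27%, in the middle third at 39%, in the third at the uphill end (-9.5 kcal/mol to +39.7 kcal/mol) at 51%; this step's class, at -29.8 kcal/mol, is of the middle third; for related steps textbooks know this direction, the more downhill the earlier the saddle point, as the Hammond postulate. Within 4 points of the median of this step's class: there lie eight of ten or more of its steps, and so much a next step of the class has to allow for; less far the more downhill that next step is. On the same geometries the more reliable ωB97M-V/def2-TZVP puts this step's barrier about 9 kcal/mol higher than B3LYP-D3(BJ)/def2-SVP does, which would make it about 25 kcal/mol. For steps of this kind ωB97M-V/def2-TZVP puts the reaction energy about 6 kcal/mol higher than B3LYP-D3(BJ)/def2-SVP does, which would make it about -7 kcal/mol for this step. At ωB97M-V/def2-TZVP the median reaction energy for this step's class would be about -24 kcal/mol in place of -29.8 kcal/mol.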